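What stands on and next to the reacting atoms can be read directly from the labelled reaction, `C/[N:2]=[N+:4](\C)[N-:5]C(=O)C(F)(F)F.FC(F)(F)[C:1]#[CH:7]>>C[N:2]1[N:4](C)[N:5](C(=O)C(F)(F)F)[CH:7]=[C:1]1C(F)(F)F`. The step drawn here, read from left to right, is a 1,3-dipolar cycloaddition of an azimine to an alkyne.

The azimine `C/[N:2]=[N+:4](\C)[N-:5]C(=O)C(F)(F)F` is a chain of three nitrogen atoms, N2, N4 and N5, and each of the three carries a substituent. N2 bears a methyl group and is joined to N4 by a double bond. N4 bears another methyl group and the formal positive charge. N5 bears the formal negative charge and a trifluoroacetyl group: its carbonyl carbon is bonded directly to N5, and the trifluoromethyl group of that acyl unit sits on the carbonyl carbon. The two ends of the chain therefore differ, one with a methyl group and the other with an acyl group. The alkyne `FC(F)(F)[C:1]#[CH:7]` contributes two reacting carbons, and its ends differ as well. C1 bears a trifluoromethyl group, and C7 bears a hydrogen atom.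

Two bonds form. N2-C1 is the new bond from the methyl-bearing end of the chain to the carbon with the trifluoromethyl group. N5-C7 is the new bond from the acylated end of the chain to the carbon with the hydrogen atom. No bond breaks in this step. N2-N4, a double bond in the azimine, drops to a single bond. C1-C7, a triple bond in the alkyne, drops to a double bond. N4-N5 is drawn as a single bond on both sides of the arrow.

The product `C[N:2]1[N:4](C)[N:5](C(=O)C(F)(F)F)[CH:7]=[C:1]1C(F)(F)F` is drawn with no formal charge on any atom. Its ring runs N2, N4, N5, C7, C1 and back to N2. Every substituent stays on the atom that carried it: methyl groups on N2 and N4, the trifluoroacetyl group on N5, hydrogen on C7, and the trifluoromethyl group on C1. The trifluoromethyl group on C1 now stands next to the methyl group on N2, across N2-C1. The acyl group on N5 stands next to the hydrogen atom on C7, across N5-C7.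

At the saddle point, the reacting atoms form a ring of five atoms. The drawings give connectivity and formal charge, and they stop there. How far N2-C1 and N5-C7 have come at the saddle point is a matter for the path traced from that point down to both ends.

A bond's progress is the share made of its change in Wiberg bond order from end to end of the path; the energies, electronic, in the gas phase, at B3LYP-D3(BJ)/def2-SVP, count from the complex of the two partners. The step has a barrier of 12.8 kcal/mol and a reaction energy of -53.3 kcal/mol. The saddle point has N2-C1 at 2.18 Å (bond order 0.32) and N5-C7 at 2.11 Å (bond order 0.33). At the saddle point the two forming bonds have come 30% of their way on the mean; its class, 158 steps computed alike, has a median of 30%, with eight of ten from 28% to 32%: this step lies inside that span. These steps split at their median reaction energy, -51.5 kcal/mol: the more downhill half has its saddle points at a median of 29%, the other half at 30%: in this class the two halves do not part clearly; this step is of the more downhill half. Three classes computed alike, in the order of their median reaction energies, each with that median and with the median of how far the bonds have come at its saddle points: this step's class, 158 steps: -51.5 kcal/mol, 30%; a loss of carbon dioxide from a beta-lactone ([2+2] cycloreversion to an alkene), 142 steps: -14.7 kcal/mol, 59%; a 1,5-shift of an acyl group between the two oxygens of an enol ester of a 1,3-dicarbonyl compound, 73 steps: +0.3 kcal/mol, 50%.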